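`C/[C:3](C[N:4](C)[C:1](N)=O)=[N:9]/O`

Start, as you always do, with the bonds. N4-C3 forms and C1-N9 forms, while N4-C1 breaks. The C3-N9 double bond drops to a single bond. That is the whole ledger, and you can read it straight from the labelled reaction `C/[C:3](C[N:4](C)[C:1](N)=O)=[N:9]/O>>C[C@@:3]1([N:9](O)[C:1](N)=O)C[N:4]1C`.

What does that mean for the groups? In the reactant `C/[C:3](C[N:4](C)[C:1](N)=O)=[N:9]/O`, N4 carries a methyl group and the carbonyl carbon C1, and a methylene group links it to the oxime carbon C3. In the product `C[N:4]1C[C@@:3]1(C)[N:9](O)[C:1](N)=O`, N4 has let go of C1 and is bonded to C3. N4, the methylene carbon and C3 now make a ring of three atoms as drawn. And where has C1 gone? To the oxime nitrogen N9, which still holds its hydroxyl group. So the carbamoyl group has moved from one nitrogen to the other.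

How do the reacting atoms sit at the saddle point? N4, C3, N9 and C1 form a ring of four atoms there.

The saddle point and the minima on both sides of it were optimised at B3LYP-D3(BJ)/def2-SVP; every other level you will hear about is a single point on those geometries. One convention comes with that: energies are given in electronic energy at B3LYP-D3(BJ)/def2-SVP in the gas phase, unless something else is named, and a barrier is counted from the minimum at the reactant end of the path.

Now the questions. How high is the barrier of this step at the level of the geometries? What do the other levels give for it? I take them one functional after another: on the geometries optimised at B3LYP-D3(BJ)/def2-SVP, the saddle point's and those of the minima on both sides, the barrier in electronic energy above the minimum at the reactant end of the path in the gas phase comes to 78.1 kcal/mol at B3LYP-D3(BJ)/def2-SVP, 79.5 kcal/mol at B3LYP/def2-SVP, 76.5 kcal/mol at M06-2X/def2-TZVP and 75.9 kcal/mol at ωB97M-V/def2-TZVP.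

What about the energy between the two ends of the path? At the level of the optimisation the calculation finds a 29.2 kcal/mol reaction energy in electronic energy between the minima at the two ends of the path at B3LYP-D3(BJ)/def2-SVP in the gas phase. Next comes a 28.7 kcal/mol reaction energy in electronic energy between the minima at the two ends of the path at B3LYP/def2-SVP//B3LYP-D3(BJ)/def2-SVP in the gas phase. Then you have a 24.8 kcal/mol reaction energy in electronic energy between the minima at the two ends of the path at M06-2X/def2-TZVP//B3LYP-D3(BJ)/def2-SVP in the gas phase. The fourth value is a 26.3 kcal/mol reaction energy in electronic energy between the minima at the two ends of the path at ωB97M-V/def2-TZVP//B3LYP-D3(BJ)/def2-SVP in the gas phase.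

Which way does each shift in the barrier go, and by how much? As for dispersion, at B3LYP-D3(BJ)/def2-SVP, in electronic energy, the D3(BJ) dispersion term lowers the barrier, counted from the minimum at the reactant end of the path, by 1.4 kcal/mol. Going from B3LYP-D3(BJ)/def2-SVP to M06-2X/def2-TZVP//B3LYP-D3(BJ)/def2-SVP, in electronic energy in the gas phase, lowers the barrier, counted from the minimum at the reactant end of the path, by 1.6 kcal/mol. Going from B3LYP-D3(BJ)/def2-SVP to ωB97M-V/def2-TZVP//B3LYP-D3(BJ)/def2-SVP, in electronic energy in the gas phase, lowers the barrier, counted from the minimum at the reactant end of the path, by 2.2 kcal/mol.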